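On the left of `C[S@@:6](=[O:5])[C@H:1]1CC[CH2:4]1>>C[S:6][OH:5].C1C[CH:4]=[CH:1]1`, sulfur S6 sits on C1, a carbon of a four-membered all-carbon ring, and bears a methyl group and O5, which is drawn doubly bonded to it. The step drawn here, read from left to right, is a sulfoxide syn elimination.

The reactant is a single molecule, and the sulfur group on C1 is the one substituent of its ring. Beyond S6, C1 carries one hydrogen and has two ring neighbours: C4 and an unlabelled methylene carbon. C4 is itself a methylene carbon with two hydrogens, and H4 is the name used here for the one of this pair that takes part in the reaction. The other hydrogen stays on C4, and the hydrogen on C1 stays there too. The two unlabelled ring carbons are bonded to each other and close the ring between C1 and C4. Sulfur is drawn with a defined configuration in the reactant, and the sulfur atom on the right has none.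

The atoms that change their bonding are thus C1 and C4, neighbours in the ring, together with H4, O5 and S6. H4-C4 breaks and H4-O5 forms, which gives H4 a new partner on the oxygen. C1-S6 breaks, and this parts the sulfur group from the ring, while S6-O5 drops from a double to a single bond. The methyl group stays on S6 throughout.

Two molecules stand on the right. One is a cyclobutene, new in its double bond between C4 and C1, each of these two carbons now bearing one hydrogen. The other is a chain in which S6 holds the methyl group and O5, and O5 holds the former H4.

B3LYP-D3(BJ)/def2-SVP, gas phase, for energies, geometries and harmonic frequencies alike; in this class one molecule passes through the saddle point, and both barriers count from the reactant at its lowest located minimum. Added here is the change in zero-point energy, the energy that a molecule's vibrations keep even at absolute zero. In electronic energy 27.5 kcal/mol, with zero-point energy 23.4 kcal/mol: this reaction's correction comes to -4.1 kcal/mol. Four in five of 66 counted reactions of the class show a correction from -4.3 kcal/mol to -3.6 kcal/mol, median -4.0 kcal/mol. For a further reaction of the class: its electronic barrier less 4.0 kcal/mol, margin 0.4 kcal/mol: enough in at least four of five counted reactions. For this reaction the median correction gives 23.5 kcal/mol, the computed barrier 23.4 kcal/mol: a gap of 0.1 kcal/mol, inside the margin. A basis as small as def2-SVP describes oxidised sulfur poorly. This step's electronic barrier is better taken from ωB97M-V/def2-TZVP, which on the same geometries gives 39.8 kcal/mol.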